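`COCc1cccc[c:1]1[N+:2]#[C-:4]`

C1-C4 and C1-N2 are the two bonds to deal with in `COCc1cccc[c:1]1[N+:2]#[C-:4]>>COCc1cccc[c:1]1[C:4]#[N:2]`. As drawn, from left to right, this step is a rearrangement of an isocyanide to a nitrile. The list of changes is short: C1-C4 forms and C1-N2 breaks.

The left-hand molecule is a benzene ring with two groups on neighbouring ring carbons. C1 is the ring carbon that carries the isocyano group. N2 is the atom of that group joined to C1, and it has a triple bond to C4, which is bonded to nothing else. As drawn, N2 bears a formal plus charge and C4 a formal minus charge.

The second group is a methoxymethyl group. Its methylene carbon sits on the ring carbon next to C1, and from there the chain runs on to an oxygen and then a methyl group. This is the one substituent beside the reacting atoms. The other ring neighbour of C1 carries a hydrogen. The methoxymethyl group is drawn identically on both sides of the arrow, and no bond of it stands among the bonds that change.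

The right-hand molecule holds the same atoms in a new order. C1 carries C4, C4 has a triple bond to N2, and N2 is the end atom of a cyano group. Neither N2 nor C4 bears a formal charge in this structure. The triple bond between these two atoms is drawn on both sides of the arrow, and what differs is which of the two is attached to the ring. C1 is the atom common to both bond changes: it holds N2 on the left and C4 on the right.

The rest of the molecule reads the same in both drawings: the six-membered carbon ring, its four ring hydrogens and the ether oxygen with its methyl group. Read the way a chemist reads a scheme, one molecule goes in and one comes out, with no reagent and no by-product drawn.

Counted from the minimum at the reactant end of the path, the energies are electronic, at B3LYP-D3(BJ)/def2-SVP in the gas phase; how far a bond has come is measured by the share made of its change in Wiberg bond order from end to end of the path. This step's barrier is 40.9 kcal/mol and its reaction energy -19.3 kcal/mol. The saddle point in numbers: C1-C4 1.64 Å (bond order 0.69) and C1-N2 1.80 Å (bond order 0.44). The 195 steps of its class, computed alike, have a median of 61% for how far the two forming and breaking bonds have come at the saddle point, and eight of ten lie between 53% and 62%; here it is 61% on the mean: this step lies at that median. Beside two other classes computed alike, from the most downhill on, each with its median reaction energy and the median of how far the bonds have come at its saddle points: 158 steps of the kind a 1,3-dipolar cycloaddition of an azimine to an alkyne: -51.5 kcal/mol, 30%; this step's own class, 195 steps: -19.3 kcal/mol, 61%; 90 steps of the kind a retro-Diels-Alder loss of an alkyne from a 7-oxanorbornadiene to a furan: +11.2 kcal/mol, 60%.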